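Question: for the reaction `[BH3-:3][NH3+:1].CC(C)CC[CH:5]=[O:8]>>[BH2:3][NH2:1].CC(C)CC[CH2:5][OH:8]`, which bonds change, and how high is the barrier of this step?

Start from the groups on the reacting atoms. In the boron-nitrogen molecule, B3 carries three hydrogens, one of them H3, and N1 carries three hydrogens, one of them H1. B3 and N1 are joined by a single bond, with a formal negative charge on B3 and a formal positive charge on N1. In the aldehyde, C5 is the carbonyl carbon: it carries one hydrogen, a double bond to O8 and a chain of two methylene groups that ends in an isopropyl group. O8 carries no other group. No atom of the chain has a label, and the same chain stands on C5 on the product side.

Now compare the two sides. On the right, B3 and N1 each carry two hydrogens, they are still joined, and neither bears a formal charge. C5 carries the former H3 beside its own hydrogen, and O8 carries the former H1, so the aldehyde has become a primary alcohol. Each named hydrogen crosses from one partner to the other: H3 from B3 to C5, H1 from N1 to O8. The boron-nitrogen molecule thus gives up one hydrogen from each of its two heavy atoms, and the aldehyde takes one at each end of its carbonyl group.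

The bond changes can now be listed. H3-C5 forms and H1-O8 forms. B3-H3 breaks and H1-N1 breaks. C5-O8 drops to a single bond. That makes two bonds that form and two that break, all in the same step, and two products leave it: the alcohol and the boron-nitrogen fragment. The height of the barrier comes from the calculation.

Each number in a solvent rests on single points at the gas-phase geometries, in electronic energy at B3LYP-D3(BJ)/def2-SVP, and is set against the gas phase; the barrier is counted from the complex of the two partners; up to 0.5 kcal/mol counts as about the same. The calculation finds a barrier of 12.1 kcal/mol in the gas phase. With the conductor-like model, acetonitrile raises the barrier by 3.0 kcal/mol; toluene raises it by 1.6 kcal/mol. With SMD, acetonitrile raises the barrier by 4.4 kcal/mol; toluene raises it by 1.7 kcal/mol. Between the conductor-like model and SMD the barrier differs most for acetonitrile: by 1.4 kcal/mol, SMD's being the higher. By charge is meant the IAO charge. As drawn, B3 is the boron atom, N1 the nitrogen atom, H3 the hydrogen on boron, H1 the hydrogen on nitrogen, C5 the carbonyl carbon and O8 the carbonyl oxygen; H3-C5 and H1-O8 form, B3-H3 and H1-N1 break, and C5-O8 drops to a single bond. Signs aside, the named atoms bear about as much charge at the transition state as at the reactant end of the path: within 0.10 e. Take the 8,461 steps computed alike whose named atoms bear about as much charge, signs aside, at the transition state, within 0.10 e: in every 100 of them acetonitrile in the conductor-like model lowers the barrier in 54, leaves it about the same in 33 and raises it in 13; this step is among the 13 with the higher barrier; in SMD acetonitrile raises this step's barrier.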